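`COC(OC)[C:3]([N-:6][N+:7]#[C:9]C)=[O:1]`

Which bonds have to be made and broken among C9, O1, C3, N6 and N7 in `COC(OC)[C:3]([N-:6][N+:7]#[C:9]C)=[O:1]>>COC(OC)[c:3]1[n:6][n:7][c:9](C)[o:1]1`?

As drawn, from left to right, this step is a ring closure of an N-acyl nitrile imine to a 1,3,4-oxadiazole.

C9-O1 is the new bond on the product side, and no bond breaks. O1 begins as the carbonyl oxygen, joined to C3 alone, and C9 begins with N7 and a methyl carbon as its neighbours.

What becomes of the bonds around the new one? As drawn, C3-O1 drops to a single bond and N6-C3 rises to a double bond. C9-N7 is a triple bond in the reactant and a double bond in the product.

What is the molecule on the left? It is an open chain in which C9, N7, N6 and C3 stand in a row. The formal charges are plus on N7 and minus on N6.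

What sits at the two ends of that chain? C9 carries the methyl group. C3 carries O1 and a carbon with two methoxy groups and one hydrogen.

What is the molecule on the right? It is a ring of five atoms with no formal charge on any atom. O1 links C3 to C9 on one side, and the two nitrogens N6 and N7 link them on the other.

One set of geometries, optimised at B3LYP-D3(BJ)/def2-SVP, serves both levels; a reaction energy is the difference between the reactant and the product, each at its lowest located minimum; the energies are electronic, in the gas phase.

At B3LYP-D3(BJ)/def2-SVP this step's reaction energy is -31.8 kcal/mol; at ωB97M-V/def2-TZVP it is -40.6 kcal/mol, a shift of -8.8 kcal/mol.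

For this class (134 counted steps), the median shift is -8.9 kcal/mol, with eight of ten between -9.7 kcal/mol and -8.1 kcal/mol; this step is among those counted and lies inside that span.

With a further step of this class in hand, the class's rule gives that step's reaction energy at ωB97M-V/def2-TZVP as the one at B3LYP-D3(BJ)/def2-SVP less 8.9 kcal/mol; 0.8 kcal/mol is the margin (how far that span reaches from its median); it is the shift's spread that the margin measures: how near either level comes to the true value is another matter.

Applied to this step, the rule turns -31.8 kcal/mol into -40.7 kcal/mol (less 8.9 kcal/mol); the calculation at ωB97M-V/def2-TZVP has -40.6 kcal/mol, 0.1 kcal/mol away, inside the margin.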